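Study notes, one change. Two three-nitrogen chains, `C/[N:6]=[N+:9](\C)[N-:4]C(=O)C(F)(F)F` and `C/[N:6]=[N+:9](\C)[N-:4]c1ccc(Br)cc1`, each meet acetylene, `[CH:5]#[CH:1]`. Both chains carry a methyl group on N6 and a methyl group on the central N9. The one difference is the group on N4: trifluoroacetyl in one member, 4-bromophenyl in the other. N4 is a reacting atom, so the change stands directly on an atom that gains a bond. N4-C1 forms at one end of the chain and N6-C5 forms at the other, and a ring of five atoms closes. The trifluoroacetyl case in full: `C/[N:6]=[N+:9](\C)[N-:4]C(=O)C(F)(F)F.[CH:5]#[CH:1]>>C[N:6]1[N:9](C)[N:4](C(=O)C(F)(F)F)[CH:1]=[CH:5]1`.

What would the structures alone suggest? The forecaster reasoned that the group on N4 would control the barrier. The forecaster judged the 4-bromophenyl group to be a mild acceptor that would leave N4 strongly nucleophilic. The trifluoroacetyl group should be a powerful acceptor that would pull the N4 lone pair into its carbonyl and lower the orbital that has to donate to the alkyne. The forecaster reasoned that the forming N4-C1 bond would have to sacrifice part of that delocalization. The forecaster concluded that the 4-bromophenyl member would have the lower barrier, and it guessed a size for the gap.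

Unless something else is named, an energy here is an electronic energy at ωB97M-V/def2-TZVP on geometries from B3LYP-D3(BJ)/def2-SVP in the gas phase, and a barrier is counted from the separated molecules. On the direction of the effect, the blind forecast that the 4-bromophenyl member would have the lower barrier does not hold: the barrier in electronic energy above the separated molecules at ωB97M-V/def2-TZVP//B3LYP-D3(BJ)/def2-SVP in the gas phase for the 4-bromophenyl member, 16.2 kcal/mol, is higher than that for the trifluoroacetyl member, 12.3 kcal/mol. The blind forecast of 4.0 kcal/mol for the gap by which the 4-bromophenyl member would lie below the other, both barriers taken in electronic energy above the separated molecules at ωB97M-V/def2-TZVP//B3LYP-D3(BJ)/def2-SVP in the gas phase, came out 7.9 kcal/mol too large. Member to member, the barrier in electronic energy above the separated molecules at ωB97M-V/def2-TZVP//B3LYP-D3(BJ)/def2-SVP in the gas phase of the 4-bromophenyl member lies 3.9 kcal/mol above that of the trifluoroacetyl member.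

Now the transition states. The change sits on N4. The next bond to ask about is N4-C1, the new bond on that atom. Across the pair, N4-C1 at the transition state of the trifluoroacetyl member, 2.19 Å, is shorter than that bond at the transition state of the 4-bromophenyl member, 2.25 Å. At the other end of the chain, N6-C5 at the transition state of the trifluoroacetyl member, 2.09 Å, is longer than that bond at the transition state of the 4-bromophenyl member, 2.04 Å. Each member also has its own two distances to set side by side. Within the trifluoroacetyl member, N6-C5 at the transition state of the trifluoroacetyl member, 2.09 Å, is shorter than N4-C1, 2.19 Å. The 4-bromophenyl member has its own pair: N4-C1 at the transition state of the 4-bromophenyl member, 2.25 Å, is longer than N6-C5, 2.04 Å.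

Next, how far each bond has come. The bond orders are of Wiberg's kind, in the IAO basis, at B3LYP-D3(BJ)/def2-SVP. Going by these, N6-C5 and N4-C1 are about equally far along at the transition state of the trifluoroacetyl member. Setting the members side by side, the two members are about the same in the share of its change in bond order that N6-C5 has made and the share of its change in bond order that N4-C1 has made, all at the transition state. The transition state is early in both members.

At the product end of the step, the reaction energy in electronic energy between the separate, relaxed molecules of the two sides at ωB97M-V/def2-TZVP//B3LYP-D3(BJ)/def2-SVP in the gas phase for the 4-bromophenyl member, -57.5 kcal/mol, is higher than that for the trifluoroacetyl member, -61.0 kcal/mol. For comparison, the barrier in electronic energy above the separated molecules at B3LYP-D3(BJ)/def2-SVP in the gas phase for the trifluoroacetyl member, 6.5 kcal/mol, is lower than that for the 4-bromophenyl member, 12.9 kcal/mol.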